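Look first at what hangs on the reacting atoms in `C/[N+:7]([CH2-:2])=[CH:4]/C.C[C:5](C)=[CH:8]OC(F)(F)F>>C[N:7]1[CH2:2][C:5](C)(C)[C@H:8](OC(F)(F)F)[C@H:4]1C`. On the left, N7 carries a methyl group and stands between C2, a bare methylene end, and C4, which bears one methyl group. The drawing puts a positive charge on N7 and a negative charge on C2. In the other molecule, C5 carries two methyl groups, while C8 carries one hydrogen and the trifluoromethoxy group. The bonds C4-C8 and C2-C5 form, so a five-membered ring closes, and C5 ends up as a quaternary centre.

The step drawn here, read from left to right, is a 1,3-dipolar cycloaddition of an azomethine ylide to an alkene.

From these groups the forecaster reasoned that the alkene lacked a conjugating acceptor. It thought the trifluoromethoxy group was a weak inductive withdrawer and also a lone-pair donor, but was probably mistaken in saying weak, as this group's inductive pull is fairly strong. It expected the two methyl groups on C5 to push the alkene orbitals up and the match with the ylide to be mediocre. The forecaster expected a further price for attack of C2 on the fully substituted C5. It concluded that the barrier should stand above that of an activated alkene. The forecaster argued that two new carbon-carbon single bonds in a five-membered ring should release a great deal of energy. It expected the quaternary centre and a cis contact between the methyl group on C4 and the trifluoromethoxy group on C8 to take back some of that gain, but it was mistaken about that contact, as the two groups are trans in the drawn product.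

Now for the height of the climb. For the numbers, here the level is ωB97M-V/def2-TZVP//B3LYP-D3(BJ)/def2-SVP in the gas phase, energies are told in electronic energy and a barrier is measured from the separated molecules, save where something else is named. The calculation finds a 3.9 kcal/mol barrier at ωB97M-V/def2-TZVP//B3LYP-D3(BJ)/def2-SVP in the gas phase, in electronic energy, above the separated molecules. The blind forecast of 15.0 kcal/mol for the barrier in electronic energy above the separated molecules at ωB97M-V/def2-TZVP//B3LYP-D3(BJ)/def2-SVP in the gas phase came out 11.1 kcal/mol too high.

That bare figure is the starting point for the other kinds of energy. Next comes a 5.9 kcal/mol barrier at ωB97M-V/def2-TZVP//B3LYP-D3(BJ)/def2-SVP in the gas phase, in electronic energy with zero-point energy, above the separated molecules. Enthalpy gives a 5.1 kcal/mol barrier at ωB97M-V/def2-TZVP//B3LYP-D3(BJ)/def2-SVP in the gas phase, in enthalpy, above the separated molecules. The free energy stands at a 19.9 kcal/mol barrier at ωB97M-V/def2-TZVP//B3LYP-D3(BJ)/def2-SVP in the gas phase, in free energy (harmonic, 1 atm), above the separated molecules.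

Grimme's treatment of low modes gives each vibration an entropy between that of a harmonic oscillator and that of a free rotor, closer to the rotor the softer the vibration, while zero-point energy and enthalpy stay harmonic. With that treatment the climb comes out as a 20.1 kcal/mol barrier at ωB97M-V/def2-TZVP//B3LYP-D3(BJ)/def2-SVP in the gas phase, in free energy (low modes after Grimme, 1 atm), above the separated molecules. A change of standard state then leaves an 18.2 kcal/mol barrier at ωB97M-V/def2-TZVP//B3LYP-D3(BJ)/def2-SVP in the gas phase, in free energy (low modes after Grimme, 1 M), above the separated molecules.

All of these count from the separated molecules. There is also another place to start. Counting from it, the calculation has a 10.2 kcal/mol barrier at ωB97M-V/def2-TZVP//B3LYP-D3(BJ)/def2-SVP in the gas phase, in electronic energy, above the complex of the two partners. The same complex yields a 13.5 kcal/mol barrier at ωB97M-V/def2-TZVP//B3LYP-D3(BJ)/def2-SVP in the gas phase, in free energy (low modes after Grimme, 1 M), above the complex of the two partners. Counted from the complex of the two partners the barrier in electronic energy at B3LYP-D3(BJ)/def2-SVP in the gas phase is 8.4 kcal/mol higher than counted from the separated molecules. One caution: in a basis of this size each partner borrows the other's basis functions once the two are close, which lowers the complex and the transition state by a few kcal/mol against the separated molecules (basis-set superposition).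

Last comes where the step leads. The path ends with a reaction energy of -60.3 kcal/mol at ωB97M-V/def2-TZVP//B3LYP-D3(BJ)/def2-SVP in the gas phase, in electronic energy, between the minima at the two ends of the path. The geometry method has a reaction energy of -52.4 kcal/mol at B3LYP-D3(BJ)/def2-SVP in the gas phase, in electronic energy, between the minima at the two ends of the path. The two sides also show a reaction energy of -71.6 kcal/mol at ωB97M-V/def2-TZVP//B3LYP-D3(BJ)/def2-SVP in the gas phase, in electronic energy, between the separate, relaxed molecules of the two sides. The blind forecast of -36.0 kcal/mol for the reaction energy in electronic energy between the separate, relaxed molecules of the two sides at ωB97M-V/def2-TZVP//B3LYP-D3(BJ)/def2-SVP in the gas phase came out 35.6 kcal/mol too high.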